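The question is how high the barrier of the step `COC[NH2+:8][BH3-:4].C[C:5](c1ccoc1)=[O:7]>>COC[NH:8][BH2:4].C[C@H:5](c1ccoc1)[OH:7]` stands, and how that number depends on the kind of energy and the level of theory quoted.

In the amine borane, N8 bears a methoxymethyl group, two hydrogens including H8 and a positive formal charge; B4, bonded to it, bears three hydrogens including H4 and a negative formal charge. In the ketone, C5 bears a methyl group and a furan ring and is double bonded to O7. As drawn, from left to right, this step is a transfer of two hydrogens from an amine borane to a carbonyl group. H4 must leave B4 for C5 and H8 must leave N8 for O7, so the B4-H4 and H8-N8 bonds break, the H4-C5 and H8-O7 bonds form, and C5-O7 drops to a single bond.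

The forecaster reasoned that the barrier would reflect mainly the cost of bending both molecules into a ring and stretching the two bonds to hydrogen in concert. It thought that conjugation with the furan ring would make C5 less electrophilic and raise the barrier slightly. It reasoned that the ether oxygen would make the proton on N8 more acidic and help its transfer. The forecaster reasoned that the new carbon-hydrogen and oxygen-hydrogen bonds would be stronger than the two bonds lost, and that the boron-nitrogen bond of the product would make up for the lost dative link. It thought that the conjugation lost at C5 would trim the driving force slightly.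

The height of the saddle point comes first. Here the level is ωB97M-V/def2-TZVP//B3LYP-D3(BJ)/def2-SVP in the gas phase, energies are told in electronic energy and a barrier is measured from the separated molecules, save where something else is named. The calculation arrives at a 9.8 kcal/mol barrier at ωB97M-V/def2-TZVP//B3LYP-D3(BJ)/def2-SVP in the gas phase, in electronic energy, above the separated molecules. The blind forecast of 30.0 kcal/mol for the barrier in electronic energy above the separated molecules at ωB97M-V/def2-TZVP//B3LYP-D3(BJ)/def2-SVP in the gas phase was 20.2 kcal/mol too high.

Next comes the kind of energy. Zero-point energy brings an 8.8 kcal/mol barrier at ωB97M-V/def2-TZVP//B3LYP-D3(BJ)/def2-SVP in the gas phase, in electronic energy with zero-point energy, above the separated molecules. Enthalpy then gives an 8.0 kcal/mol barrier at ωB97M-V/def2-TZVP//B3LYP-D3(BJ)/def2-SVP in the gas phase, in enthalpy, above the separated molecules. Free energy gives a 21.7 kcal/mol barrier at ωB97M-V/def2-TZVP//B3LYP-D3(BJ)/def2-SVP in the gas phase, in free energy (harmonic, 1 atm), above the separated molecules. The change of standard state gives a 19.8 kcal/mol barrier at ωB97M-V/def2-TZVP//B3LYP-D3(BJ)/def2-SVP in the gas phase, in free energy (harmonic, 1 M), above the separated molecules. The treatment of low modes after Grimme places each vibration's entropy between that of a harmonic oscillator and that of a free rotor, the closer to the rotor the softer the vibration, while zero-point energy and enthalpy stay harmonic. That treatment yields a 22.7 kcal/mol barrier at ωB97M-V/def2-TZVP//B3LYP-D3(BJ)/def2-SVP in the gas phase, in free energy (low modes after Grimme, 1 atm), above the separated molecules. At the other standard state it yields a 20.8 kcal/mol barrier at ωB97M-V/def2-TZVP//B3LYP-D3(BJ)/def2-SVP in the gas phase, in free energy (low modes after Grimme, 1 M), above the separated molecules.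

The level of theory is the remaining variable. With the saddle point and the minima on both sides kept as optimised at B3LYP-D3(BJ)/def2-SVP, the barrier in electronic energy above the separated molecules in the gas phase comes to 3.2 kcal/mol at B3LYP-D3(BJ)/def2-SVP, 7.0 kcal/mol at M06-2X/6-311+G(d,p), 8.1 kcal/mol at ωB97X-D/6-311+G(d,p), 9.4 kcal/mol at ωB97X-D/def2-TZVP and 9.8 kcal/mol at ωB97M-V/def2-TZVP. Set against the geometry's own level, in electronic energy in the gas phase, the change from B3LYP-D3(BJ)/def2-SVP to M06-2X/6-311+G(d,p)//B3LYP-D3(BJ)/def2-SVP raises the barrier, counted from the separated molecules, by 3.8 kcal/mol. In the same way, in electronic energy in the gas phase, the change from B3LYP-D3(BJ)/def2-SVP to ωB97X-D/6-311+G(d,p)//B3LYP-D3(BJ)/def2-SVP raises the barrier, counted from the separated molecules, by 4.9 kcal/mol. Likewise, in electronic energy in the gas phase, the change from B3LYP-D3(BJ)/def2-SVP to ωB97X-D/def2-TZVP//B3LYP-D3(BJ)/def2-SVP raises the barrier, counted from the separated molecules, by 6.2 kcal/mol.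

The step leads to the two products. It has a -9.2 kcal/mol reaction energy at B3LYP-D3(BJ)/def2-SVP in the gas phase, in electronic energy, between the minima at the two ends of the path. It reaches a -11.5 kcal/mol reaction energy at ωB97M-V/def2-TZVP//B3LYP-D3(BJ)/def2-SVP in the gas phase, in electronic energy, between the minima at the two ends of the path. It also has a -16.3 kcal/mol reaction energy at ωB97M-V/def2-TZVP//B3LYP-D3(BJ)/def2-SVP in the gas phase, in electronic energy, between the separate, relaxed molecules of the two sides. The blind forecast of -12.0 kcal/mol for the reaction energy in electronic energy between the separate, relaxed molecules of the two sides at ωB97M-V/def2-TZVP//B3LYP-D3(BJ)/def2-SVP in the gas phase was 4.3 kcal/mol too high.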